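A: Begin with the ring of six reacting atoms at the transition state of `C[Si](C)(C)O[C:4]([CH2:9][O:5][CH:6]=[CH2:2])=[CH2:3]>>C[Si](C)(C)O[C:4](=[CH2:9])[CH2:3][CH2:2][CH:6]=[O:5]`, a chair made of C2, C6, O5, C9, C4 and C3.

B: What is attached to those atoms in the reactant as drawn?

A: C2 and C6 make up a vinyl group, with C2 as its terminal methylene and C6 as the carbon bound to O5. O5 is an ether oxygen, and its other neighbour is the methylene C9. C9 is bound to C4, and C4 carries a double bond to the terminal methylene C3 and a second oxygen, the one bearing the trimethylsilyl group.

B: So the chain C2, C6, O5, C9, C4, C3 has a terminal methylene carbon at each end. What joins and what parts?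

A: C2-C3 forms, joining the two ends of the chain, and O5-C9 breaks, cutting it in the middle.

B: And the two double bonds of the reactant?

A: C6-O5 rises to a double bond, and C9-C4 rises to a double bond. C2-C6 drops to a single bond, and C4-C3 drops to a single bond.

B: Does the silyl ether oxygen take part?

A: Its bonds stay as drawn on both sides of the arrow, and it lies outside the six atoms.

B: What does that leave in the product?

A: Read it from `[CH2:9]=[C:4]([CH2:3][CH2:2][CH:6]=[O:5])O[Si](C)(C)C`: C6 is an aldehyde carbon double-bonded to O5, a two-carbon link of C2 and C3 leads to C4, and C4 holds the silyl ether oxygen and a double bond to the terminal methylene C9.

B: How high is the barrier to this reorganisation?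

A: No structure was relaxed in a solvent: each number there rests on single points at the gas-phase geometries and is set against the gas phase; energies are electronic, at B3LYP-D3(BJ)/def2-SVP, the barrier counted from the minimum at the reactant end of the path; 0.5 kcal/mol or less counts as about the same.

A: For this step the calculation gives a barrier of 28.5 kcal/mol in the gas phase.

B: For acetonitrile, the conductor-like model lowers the barrier by 0.6 kcal/mol; SMD lowers it by 0.5 kcal/mol: the second counts as about the same as in the gas phase.

A: For toluene, the conductor-like model lowers the barrier by 0.3 kcal/mol; SMD lowers it by 0.5 kcal/mol: both count as about the same as in the gas phase.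

B: Between the two solvents in the conductor-like model the barrier differs by 0.3 kcal/mol, which counts as about the same.

A: By charge is meant the IAO charge.

B: The labelled atoms are the vinyl carbons C2 and C6, the ether oxygen O5, the methylene C9, and the alkene carbons C4 and C3; at them C2-C3 forms, O5-C9 breaks, C6-O5 rises to a double bond, C9-C4 rises to a double bond, C2-C6 drops to a single bond and C4-C3 drops to a single bond.

A: The labelled atoms bear 0.11 e more charge, whatever its sign, at the transition state than at the reactant end of the path.

A: Of every 100 steps computed alike whose labelled atoms bear over 0.10 e more charge, signs aside, at the transition state, acetonitrile in the conductor-like model lowers the barrier in 64, leaves it about the same in 20 and raises it in 16: this step is one of the 64 with the lower barrier; in SMD acetonitrile leaves this step's barrier about the same.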